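`CC(=O)O[C:6](/[CH:9]=[N:2]/C)=[C:4](\C)[CH3:3]>>CC(=O)O/[C:6](=[CH:9]/[NH:2]C)[C:4](C)=[CH2:3]`

`CC(C)[C:6](/[CH:9]=[N:2]/C)=[C:4](\C)[CH3:3]>>CC(C)/[C:6](=[CH:9]/[NH:2]C)[C:4](C)=[CH2:3]`

Each of the two reactions drawn here, read from left to right, is a [1,5] sigmatropic shift of hydrogen from a methyl group, cis to the imine carbon and facing the lone pair of nitrogen, to the nitrogen of a 1-azadiene, giving a dienamine.

One thing separates the two structures: the acetoxy member carries an acetoxy group on C6, where the isopropyl member carries an isopropyl group. Everything else in the two molecules is drawn alike. Each is an imine in which C9 is double-bonded to N2, and N2 bears a methyl group. C9 is joined to C6, and C6 is double-bonded to C4. C4 bears two methyl groups, and one of these, C3, holds the hydrogen H3 that is transferred. In both reactions, H3-N2 forms and H3-C3 breaks. Along the chain, C3-C4 rises to a double bond, C4-C6 drops to a single bond, C6-C9 rises to a double bond and C9-N2 drops to a single bond. The changed group therefore sits directly on a chain atom: C6 has no bond to H3 at either end, but it is an end of both C4-C6 and C6-C9. The products are dienamines. N2 bears the former H3 and its methyl group, C6 is double-bonded to C9 and still bears its acetoxy or isopropyl group, and C4 bears a methyl group and the methylene end C3.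

Every barrier below is an electronic energy in the gas phase; the two barriers have one kind of zero: the reactant at its lowest located minimum; two barriers that lie 1.0 kcal/mol or less apart count as too close to call; both levels are asked on one set of geometries, optimised at B3LYP-D3(BJ)/def2-SVP.

At B3LYP-D3(BJ)/def2-SVP one finds a barrier of 27.1 kcal/mol for the acetoxy member and of 24.0 kcal/mol for the isopropyl member; the isopropyl member's is the lower by 3.1 kcal/mol.

At ωB97M-V/def2-TZVP the calculation gives 30.8 kcal/mol for the acetoxy member and 27.9 kcal/mol for the isopropyl member: the isopropyl member has the lower one, by 2.9 kcal/mol.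

Set against B3LYP-D3(BJ)/def2-SVP, ωB97M-V/def2-TZVP moves the acetoxy member's barrier by +3.7 kcal/mol and the isopropyl member's by +3.9 kcal/mol; the gap, the isopropyl member's barrier less the acetoxy member's, goes from -3.1 kcal/mol to -2.9 kcal/mol: a move of 0.2 kcal/mol.

With 59 pairs of 47 reactions of this class counted, a barrier's move has a median size of 3.9 kcal/mol, a gap's move one of 0.3 kcal/mol, and eight of ten gaps move by no more than 0.8 kcal/mol; the order that is called at B3LYP-D3(BJ)/def2-SVP, in 44 pairs, stands at ωB97M-V/def2-TZVP in 39, is turned round in none and is too close to call in 5; this pair is one of those counted.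

Turning to a further pair of the class, what the gap is at B3LYP-D3(BJ)/def2-SVP serves as the estimate at ωB97M-V/def2-TZVP, and 0.8 kcal/mol is what eight of ten keep within; against a gap's 0.3 kcal/mol, a barrier's own median move is 3.9 kcal/mol: twice as much or more; these numbers leave aside how near either level comes to the truth.

With 0.2 kcal/mol, the move of this pair's gap lies within the 0.8 kcal/mol that eight of ten keep; and the order stands: the lower barrier is the isopropyl member's at B3LYP-D3(BJ)/def2-SVP and at ωB97M-V/def2-TZVP.

How often such an estimate holds was counted on some computed cases of the class; for further cases it may hold less often.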